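Start with what sits where in the five-membered ring of `O=[c:7]1[o:8][n:3][c:9](-[c:4]2ccc(C3CCC3)nc2)[o:6]1`. C7 carries a carbonyl oxygen outside the ring and is bonded to both O6 and O8. O8 is bonded to N3, and N3 to C9. C9 closes the ring through O6 and is also bonded to C4, an atom of a pyridine ring that bears a cyclobutyl group. What does the whole step look like? Here it is: `O=[c:7]1[o:8][n:3][c:9](-[c:4]2ccc(C3CCC3)nc2)[o:6]1>>O=[C:7]=[O:8].c1c[c:4]([N:3]=[C:9]=[O:6])cnc1C1CCC1`.

The step drawn here, read from left to right, is a loss of carbon dioxide from a dioxazolone to an isocyanate (the Lossen type).

Compare the two sides and you can name the changes: N3-O8, C7-O6 and C4-C9 break, and the new bond C4-N3 forms. C7 and O8 end up in carbon dioxide, while C9 keeps O6 in the isocyanate.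

What could you foresee from this? The forecaster reasoned that the nitrogen-oxygen bond was weak and would be the natural starting point. It reasoned that cleaving this bond would leave nitrene-like character on the nitrogen and that the pyridyl shift would relieve it. The forecaster expected that bond to be largely broken before the shift could occur, and it reasoned that the barrier would rest on this. The forecaster reasoned that carbon dioxide and a conjugated isocyanate would be far more stable than a ring holding that weak bond. It concluded that the reaction energy should be strongly negative.

How high is the climb, then? Fix the convention for the numbers: barriers are counted from the reactant at its lowest located minimum; unless something else is named they are given in electronic energy, in the gas phase, at ωB97M-V/def2-TZVP//B3LYP-D3(BJ)/def2-SVP. For this step the calculation finds a barrier in electronic energy above the reactant at its lowest located minimum at ωB97M-V/def2-TZVP//B3LYP-D3(BJ)/def2-SVP in the gas phase that comes to 44.9 kcal/mol. The blind forecast of 32.0 kcal/mol for the barrier in electronic energy above the reactant at its lowest located minimum at ωB97M-V/def2-TZVP//B3LYP-D3(BJ)/def2-SVP in the gas phase lies 12.9 kcal/mol under the calculated value.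

That is one way to quote the barrier. Bring in the vibrations at their zero point and you have a barrier in electronic energy with zero-point energy above the reactant at its lowest located minimum at ωB97M-V/def2-TZVP//B3LYP-D3(BJ)/def2-SVP in the gas phase that comes to 41.6 kcal/mol. The enthalpy of activation is the difference in enthalpy between the saddle point and the reactant, which is the electronic energy plus the zero-point and thermal terms. Here you arrive at a barrier in enthalpy above the reactant at its lowest located minimum at ωB97M-V/def2-TZVP//B3LYP-D3(BJ)/def2-SVP in the gas phase that comes to 42.4 kcal/mol. What about free energy? You get a barrier in free energy (harmonic, 1 atm) above the reactant at its lowest located minimum at ωB97M-V/def2-TZVP//B3LYP-D3(BJ)/def2-SVP in the gas phase that comes to 40.1 kcal/mol. Change the handling of the soft vibrations and you meet a barrier in free energy (low modes after Grimme, 1 atm) above the reactant at its lowest located minimum at ωB97M-V/def2-TZVP//B3LYP-D3(BJ)/def2-SVP in the gas phase that comes to 40.7 kcal/mol. Change the standard state and the two entries are a barrier in free energy (harmonic, 1 M) above the reactant at its lowest located minimum at ωB97M-V/def2-TZVP//B3LYP-D3(BJ)/def2-SVP in the gas phase that comes to 40.1 kcal/mol and a barrier in free energy (low modes after Grimme, 1 M) above the reactant at its lowest located minimum at ωB97M-V/def2-TZVP//B3LYP-D3(BJ)/def2-SVP in the gas phase that comes to 40.7 kcal/mol.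

Now keep the structures and change the method. On the geometries optimised at B3LYP-D3(BJ)/def2-SVP, the saddle point's and those of the minima on both sides, the barrier in electronic energy above the reactant at its lowest located minimum in the gas phase comes to 42.1 kcal/mol at B3LYP-D3(BJ)/def2-SVP, 41.3 kcal/mol at B3LYP/6-31G(d), 47.0 kcal/mol at M06-2X/6-311+G(d,p), 43.0 kcal/mol at ωB97X-D/6-311+G(d,p) and 44.9 kcal/mol at ωB97M-V/def2-TZVP. How far does each method move from the one that gave the geometries? In electronic energy in the gas phase, the change from B3LYP-D3(BJ)/def2-SVP to B3LYP/6-31G(d)//B3LYP-D3(BJ)/def2-SVP moves the barrier, counted from the reactant at its lowest located minimum, by 0.8 kcal/mol, which counts as about the same. Next, in electronic energy in the gas phase, the change from B3LYP-D3(BJ)/def2-SVP to ωB97X-D/6-311+G(d,p)//B3LYP-D3(BJ)/def2-SVP moves the barrier, counted from the reactant at its lowest located minimum, by 0.9 kcal/mol, which counts as about the same. Then, in electronic energy in the gas phase, the change from B3LYP-D3(BJ)/def2-SVP to M06-2X/6-311+G(d,p)//B3LYP-D3(BJ)/def2-SVP raises the barrier, counted from the reactant at its lowest located minimum, by 4.9 kcal/mol.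

Where does the step lead? The calculation reports a -40.5 kcal/mol reaction energy in electronic energy between the minima at the two ends of the path at ωB97M-V/def2-TZVP//B3LYP-D3(BJ)/def2-SVP in the gas phase. The geometry's own method gives a -45.8 kcal/mol reaction energy in electronic energy between the minima at the two ends of the path at B3LYP-D3(BJ)/def2-SVP in the gas phase. The products, once apart, show a -37.9 kcal/mol reaction energy in electronic energy between the separate, relaxed molecules of the two sides at ωB97M-V/def2-TZVP//B3LYP-D3(BJ)/def2-SVP in the gas phase. The blind forecast of -65.0 kcal/mol for the reaction energy in electronic energy between the separate, relaxed molecules of the two sides at ωB97M-V/def2-TZVP//B3LYP-D3(BJ)/def2-SVP in the gas phase lies 27.1 kcal/mol under the calculated value.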